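`N#C[C@@H:2](CN)[NH2:8]`

As drawn, C2 carries four different groups: a cyano group, an aminomethyl arm, the amino nitrogen N8 and the hydrogen H2, while N8 has two hydrogens of its own besides its bond to C2: `N#C[C@@H:2](CN)[NH2:8]>>N#C[C-:2](CN)[NH3+:8]`. Sorted by what happens to the bonds, this step stands with steps that start from one molecule, from two public data sets, recomputed alike, in which likewise a hydrogen-nitrogen bond forms and a carbon-hydrogen bond breaks. The class takes in which changing bonds share an atom and leaves out all else in a structure; in size the members go up to 9 non-hydrogen atoms.

The reactant is a small open-chain nitrile with three carbons in a row, counting the cyano carbon, and three nitrogens. C2 is the middle carbon, the one stereocentre in the molecule, and H2 is its single hydrogen. The cyano nitrogen is triply bonded to its carbon at one end of the chain. The second amino group stands on the methylene carbon at the other end, two bonds away from C2. N8 is bonded directly to C2, which makes the two reacting heavy atoms neighbours, and H2 passes across that one bond. The C2-H2 bond breaks and the N8-H2 bond forms in the same step. New in the product: N8 bears three hydrogens and a formal positive charge, and C2 bears a formal negative charge and three bonded neighbours, with no stereo mark left on it. The two opposite formal charges stand on adjacent atoms, and the molecule is neutral overall.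

The geometries come from B3LYP-D3(BJ)/def2-SVP; the barriers, electronic energies in the gas phase, count from the minimum at the reactant end of the path. 64.8 kcal/mol at B3LYP-D3(BJ)/def2-SVP, 67.8 kcal/mol at ωB97M-V/def2-TZVP: this step's barrier moves by +3.0 kcal/mol between the two. Its class, 223 steps computed alike, has a median of -0.8 kcal/mol for that change, with eight of ten from -2.2 kcal/mol to +1.9 kcal/mol: this step lies over the upper end of that span. Here the allowance outweighs the class's median move, -0.8 kcal/mol; what carries over to a next step computed alike is the barrier at B3LYP-D3(BJ)/def2-SVP plus the class's median, with an allowance of 2.7 kcal/mol, as an estimate of the barrier at ωB97M-V/def2-TZVP: it held in eight of ten or more of these steps. This step's own barriers, 64.8 kcal/mol at B3LYP-D3(BJ)/def2-SVP and 67.8 kcal/mol at ωB97M-V/def2-TZVP, differ by 3.0 kcal/mol; the sum with the median, 64.0 kcal/mol, is 3.8 kcal/mol off, outside the allowance; on this step the median added makes the miss larger, not smaller. This step is one of the 223 steps counted.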